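The bonds to make and break, straight off `[CH2:3]=[N+:9]=[N-:4].c1ccc([C:5](c2ccccc2)=[S:7])cc1>>c1ccc([C:5]2(c3ccccc3)[N:4]=[N:9][CH2:3][S:7]2)cc1`: C3-S7 forms, N4-C5 forms, C3-N9 drops to a single bond, S7-C5 drops to a single bond. As drawn, from left to right, this step is a 1,3-dipolar cycloaddition of a diazo compound to a thiocarbonyl group. The other way round in which these two partners could join is not computed here, so this calculation says nothing on which way round is preferred. Left side, first molecule: diazomethane, a chain of three heavy atoms running C3, N9, N4. C3 is a methylene end carrying two hydrogens, N9 in the middle has a formal plus charge, and the terminal N4 has a formal minus charge. Left side, second molecule: thiobenzophenone, where C5 bears two phenyl rings and a double bond to S7, and S7 has C5 as its one neighbour. Right side: a single molecule built on a ring of five atoms, running C5, N4, N9, C3, S7 and back to C5, with a double bond between N4 and N9 and both formal charges gone. The two phenyl rings sit on C5, each bonded through one of its ring carbons, and apart from hydrogen they are the only substituents on the five-membered ring. Neighbour counts, as drawn: S7 goes from one to two, N4 from one to two, C5 from three to four, C3 from three to four. The product is a one-to-one adduct: every atom of both reactants stands in it. A reaction energy is the difference between the separate, relaxed molecules of the two sides; the geometries come from B3LYP-D3(BJ)/def2-SVP and stay the same at both levels; the energies are electronic, in the gas phase. This step's reaction energy is -22.8 kcal/mol at B3LYP-D3(BJ)/def2-SVP and -30.3 kcal/mol at ωB97M-V/def2-TZVP; that is a shift of -7.5 kcal/mol. For this class (71 counted steps), shifts run from -6.2 kcal/mol to -4.2 kcal/mol in eight cases of ten, with a median of -5.2 kcal/mol; not among those counted, this step lies under that span. Given a further step of the class, its reaction energy at B3LYP-D3(BJ)/def2-SVP less 5.2 kcal/mol stands for the one at ωB97M-V/def2-TZVP, give or take 1.0 kcal/mol (how far the span above reaches from its median); such a margin covers the move from one level to the other and says nothing of the error left at the second. For this step the rule yields -22.8 kcal/mol less 5.2 kcal/mol, that is -28.0 kcal/mol; the value computed at ωB97M-V/def2-TZVP is -30.3 kcal/mol; 2.3 kcal/mol apart, outside the margin.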